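What the forecaster could see was the pair of drawn structures, the bonds that change, and the question asked; no computed energy, length or bond order was available to it. The reaction is `C[C:9]#[N+:4][O-:5].C[C:8](C)=[CH:7]Cl>>C[C:9]1=[N:4][O:5][C:8](C)(C)[C@@H:7]1Cl`. As drawn, `C[C:9]#[N+:4][O-:5]` carries a formal positive charge on N4 and a formal negative charge on O5, and C9 bears a methyl group. In `C[C:8](C)=[CH:7]Cl` the alkene carbon C7 holds the chlorine and one hydrogen, whereas C8 holds two methyl groups. For naming, partner A is `C[C:9]#[N+:4][O-:5]`, which bears N4, O5 and C9, and partner B is `C[C:8](C)=[CH:7]Cl`, which bears C7 and C8. Two bonds form, C9-C7 and O5-C8, and the product `C[C:9]1=[N:4][O:5][C:8](C)(C)[C@@H:7]1Cl` is a ring of five atoms in which C7 remains the chlorine-bearing carbon.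

From these structures the forecaster reasoned toward the geometry of the saddle point. It mistook the carbon end of the three-atom unit for the more nucleophilic terminus, which in a nitrile oxide is the oxygen, and reasoned that the carbon end is the more directional one and that the oxygen end would trail. The forecaster thought that the two methyl groups shield C8, so that O5 would reach it with delay. It argued further that the chlorine polarizes C7 slightly, which should ease the carbon-carbon contact. One would therefore expect C9-C7 to be the closer of the two contacts at the saddle point. For the barrier, the forecaster assumed that additions of this kind to unactivated alkenes need a moderate climb from the free reactants. It reasoned that counting from a bound complex would add to that climb, and that the substitution pattern of the alkene should push it up somewhat. On the position of the saddle point, the forecaster argued that an energy-releasing reaction with forming bonds still long against their product values should pass an early transition state.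

The calculation can now be taken item by item, beginning with the geometry. On the course of the reaction, the path runs in one stage, and the reacting atoms form a ring of five atoms at the transition state. The optimised saddle point has C9-C7 at 2.20 Å at the transition state, against C9-C7 at 1.50 Å at the product end of the path. For this carbon-carbon distance, the blind forecast of 2.15 Å for C9-C7 at the transition state came out 0.05 Å too short, which counts as a hit. The carbon-oxygen contact appears as O5-C8 at 2.33 Å, to be set beside O5-C8 at 1.46 Å at the product end of the path. The blind forecast of 2.45 Å for O5-C8 at the transition state came out 0.12 Å too long, which counts as a hit.

The energies need a convention: energies are given in electronic energy at ωB97M-V/def2-TZVP//B3LYP-D3(BJ)/def2-SVP in the gas phase, unless something else is named, and a barrier is counted from the complex of the two partners. A decomposition is available from the separated molecules, where the 19.7 kcal/mol of electronic energy to distort partner A, the 7.0 kcal/mol of electronic energy to distort partner B and the electronic interaction energy of -16.4 kcal/mol between them add up to the barrier of 10.3 kcal/mol in electronic energy above the separated molecules at B3LYP-D3(BJ)/def2-SVP in the gas phase. Between the two distortion terms, the electronic distortion energy of partner A at B3LYP-D3(BJ)/def2-SVP in the gas phase, 19.7 kcal/mol, is larger than that of partner B, 7.0 kcal/mol. The end points of the path are linked by a reaction energy of -43.9 kcal/mol in electronic energy between the minima at the two ends of the path at ωB97M-V/def2-TZVP//B3LYP-D3(BJ)/def2-SVP in the gas phase. Counted from the complex, the calculation finds a barrier of 20.8 kcal/mol in electronic energy above the complex of the two partners at ωB97M-V/def2-TZVP//B3LYP-D3(BJ)/def2-SVP in the gas phase. As to that quantity, the blind forecast of 15.5 kcal/mol for the barrier in electronic energy above the complex of the two partners at ωB97M-V/def2-TZVP//B3LYP-D3(BJ)/def2-SVP in the gas phase came out 5.3 kcal/mol too low.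

There remains the question of how far bonding has come at the saddle point. A definition is required here: by bond order is meant the Wiberg bond order in the IAO basis, by charge the IAO charge, at B3LYP-D3(BJ)/def2-SVP. The forming bonds appear as C9-C7 with a bond order of 0.30 at the transition state and O5-C8 with a bond order of 0.21. Expressed as progress, C9-C7 has covered 30% of the way to its product bond order, and O5-C8 has covered 23% of the way to its product bond order. Over both, the two forming bonds have made 27% of their change in bond order on average, and the analysis assigns a synchronicity of 0.87 at the transition state. The bonds within the partners stand at C9-N4 with a bond order of 2.12 at the transition state, C7-C8 with a bond order of 1.56 and N4-O5 with a bond order of 1.38. Charge exchange between the fragments is also recorded: partner A has taken up 0.03 e of charge at the transition state. Concerning the position along the path, the blind forecast that the transition state would be early holds: the transition state is early.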